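`FC(F)(F)[C:8]1=[C:1](c2ccccc2Cl)[CH2:9][N:2]=[N:5][CH2:4]1`

Two bonds have to be broken, C9-N2 and C4-N5, and no bond has to be made between atoms that are apart in the reactant, in the reaction `FC(F)(F)[C:8]1=[C:1](c2ccccc2Cl)[CH2:9][N:2]=[N:5][CH2:4]1>>FC(F)(F)[C:8]([C:1](c1ccccc1Cl)=[CH2:9])=[CH2:4].[N:2]#[N:5]`. As drawn, from left to right, this step is a retro-Diels-Alder loss of dinitrogen from a 3,6-dihydropyridazine to a diene. The reactant is a six-membered ring of four carbons and two nitrogens, closed in the order C8, C1, C9, N2, N5, C4. C8 and C1 share the carbon-carbon double bond of the ring, and N2 and N5 share its nitrogen-nitrogen double bond. C9 and C4 are the two methylene groups: C9 joins C1 to N2, and C4 joins C8 to N5. C8 carries the trifluoromethyl group. C1 carries a phenyl ring with a chlorine atom ortho to the point of attachment. Neither substituent stands on a carbon that loses its bond to nitrogen; both stand on the inner carbons of the product diene. On the carbon side, C9-C1 rises to a double bond and C8-C4 rises to a double bond, while C1-C8 drops to a single bond. C9 and C4 are the methylene ends of the diene. On the nitrogen side, N2 and N5 leave as dinitrogen, and N5-N2 goes from a double bond to a triple bond. N2 and N5 carry neither a substituent nor a hydrogen in the reactant. The zero of every barrier is the reactant at its lowest located minimum; the structures are the gas-phase ones throughout, and a solvent model is laid on them in single-point calculations; every barrier here is an electronic energy at B3LYP-D3(BJ)/def2-SVP. From a conductor-like polarizable continuum model of acetonitrile to the SMD (solvation model based on density) continuum model of acetonitrile this step's barrier goes from 12.1 kcal/mol to 12.8 kcal/mol: a change of +0.7 kcal/mol. With 345 steps of this class counted, the barrier shifts by a median of +0.7 kcal/mol, in eight of ten steps by +0.5 kcal/mol to +0.9 kcal/mol; this step is one of the counted; it lies within that span. Turning to a further step of this class, the barrier in the SMD model of acetonitrile is estimated as the one in the conductor-like model of acetonitrile plus 0.7 kcal/mol; the margin on that is 0.2 kcal/mol, the span's greatest distance from the median; the margin is as wide as the shift scatters in the class and says nothing of a model's accuracy. Put to this step, the rule gives 12.1 kcal/mol plus 0.7 kcal/mol, or 12.8 kcal/mol: to the tenth the barrier computed in the SMD model of acetonitrile; had nothing been added, 0.7 kcal/mol would lie between the two.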